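A: Start with what the forecaster could see. It had the reactant `[CH2:6]=[CH:1][CH2:3][S:9][C:7](=[CH2:8])c1ccc(Br)cc1`, the product `C=CCCC(=S)c1ccc(Br)cc1`, the list of bonds that change, the method and the medium. It had no energy, no length and no bond order from the calculation.

B: And what do the drawings alone tell?

A: In the reactant S9 links the allyl carbon C3 to C7, which carries the bromophenyl ring and the methylene C8. In the product C8-C6 is a new bond. S9-C3 is lost. C7-S9 rises to a double bond, and so does C3-C1. C8-C7 drops to a single bond, and likewise C1-C6. The reacting atoms form a ring of six, and the path asked about is the boat.

B: How did the forecaster get from there to a barrier?

A: The forecaster reasoned that the boat should cost extra energy over the chair. It thought the aryl group on C7 would conjugate with the developing thiocarbonyl and ease the climb somewhat. The bromine was expected to count for little at its distance. The forecaster assumed a chair value for this kind of shift and added a boat penalty to reach its figure.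

B: And the two lengths?

A: The forecaster argued that sulfur's long, weak bonds to carbon would make the cleavage easy. It expected the sulfur-carbon bond to be stretched beyond its normal length at the saddle point. It also expected the new carbon-carbon contact to be still fairly long there.

B: Where along the way did it place the saddle point?

A: The forecaster judged that the product would be only moderately more stable than the reactant. It reasoned that the gain from aryl conjugation and the carbon-carbon bond would be offset by the weak thiocarbonyl. The saddle point should then lie about midway.

B: Now the calculation. Geometry before energy, please.

A: The optimised saddle point has C8-C6 at 2.19 Å at the transition state, against C8-C6 at 1.55 Å at the product end of the path. On this bond, the blind forecast of 2.25 Å for C8-C6 at the transition state is 0.06 Å longer than the calculated value and counts as a hit.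

B: And the bond to sulfur?

A: It starts with S9-C3 at 1.84 Å at the reactant end of the path and reaches S9-C3 at 2.42 Å at the transition state. The forecast of 2.45 Å for S9-C3 is 0.03 Å longer than the calculated value and counts as a hit.

B: How high is the climb? State the convention beforehand.

A: For all energies, the level is ωB97M-V/def2-TZVP//B3LYP-D3(BJ)/def2-SVP in the gas phase and the energies are given in electronic energy with zero-point energy, unless something else is named; a barrier is counted from the reactant at its lowest located minimum. The boat path carries a barrier of 31.4 kcal/mol in electronic energy with zero-point energy above the reactant at its lowest located minimum at ωB97M-V/def2-TZVP//B3LYP-D3(BJ)/def2-SVP in the gas phase. As to that height, the blind forecast of 27.0 kcal/mol for the barrier in electronic energy with zero-point energy above the reactant at its lowest located minimum at ωB97M-V/def2-TZVP//B3LYP-D3(BJ)/def2-SVP in the gas phase lies 4.4 kcal/mol under the calculated value.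

B: What lies on the far side?

A: The calculation finds a -1.2 kcal/mol reaction energy in electronic energy with zero-point energy between the separate, relaxed molecules of the two sides at ωB97M-V/def2-TZVP//B3LYP-D3(BJ)/def2-SVP in the gas phase.

B: Then how far have the bonds come at the top? Define your measures.

A: A word on terms: by bond order is meant the Wiberg bond order in the IAO basis, by charge the IAO charge, at B3LYP-D3(BJ)/def2-SVP. In these terms C8-C6 stands at 40% of its change in bond order at the transition state, and S9-C3 stands at 57% of its change in bond order. For the pair, the two forming and breaking bonds have made 49% of their change in bond order on average. The four bonds of the frame show a bond order of 1.36 for C7-S9, a bond order of 1.47 for C3-C1 and a bond order of 1.45 for C8-C7, with a bond order of 1.45 for C1-C6.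

B: Does the sulfur's charge move?

A: Computed are 0.15 e on S9 at the reactant end of the path and -0.06 e on S9 at the transition state.

B: Is there any break in the course of the path?

A: Along the path the bonds change in one stage, with a synchronicity of 0.83 at the transition state.

B: Which leaves the position of the saddle point.

A: On the position, the blind forecast that the transition state would be central holds: this is a central transition state.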